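Which groups sit on the reacting atoms, and which sit next to them? The drawing holds the answer: `Clc1ccc([C:7]#[N+:5][S-:1])cc1.C[C:6]#[C:8]Br>>C[c:6]1[s:1][n:5][c:7](-c2ccc(Cl)cc2)[c:8]1Br`. As drawn, from left to right, this step is a 1,3-dipolar cycloaddition of a nitrile sulfide to an alkyne.

What is the molecule on the left? It is a nitrile sulfide, built on a chain of three atoms: S1, N5 and C7. S1 stands at the end of the chain, bears the formal negative charge and has one bond, to N5. N5 bears the formal positive charge and is joined to C7 by a triple bond. C7 carries a phenyl ring, and that ring has a chlorine atom para to C7. The chlorine atom is therefore remote from the chain, while the ring itself sits directly on a reacting carbon.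

What is its partner? It is a small alkyne with a triple bond between C6 and C8. C6 carries a methyl group and C8 carries a bromine atom. Neither carbon bears hydrogen, and the two ends of the alkyne differ.

Which atoms become joined? The two ends of the chain each meet one end of the alkyne. C7-C8 forms, linking the aryl-bearing carbon to the bromine-bearing carbon. S1-C6 forms, linking the sulfur to the methyl-bearing carbon. The opposite pairing does not appear in the drawing.

What becomes of the two triple bonds? C7-N5 and C8-C6 remain as links, drawn as triple bonds on the left and as ring bonds on the right. The formal charges on S1 and N5 are gone from the drawn product.

What is new in the product? It has a five-membered ring of one sulfur, one nitrogen and three carbons. The methyl group, the bromine atom and the chlorophenyl ring are now the three substituents on that ring.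

In this class two molecules meet at the saddle point; level, geometries and harmonic frequencies: B3LYP-D3(BJ)/def2-SVP; ideal gases, 298.15 K, 1 atm each; barriers count from the separated molecules. A Gibbs free energy of activation adds to the electronic barrier the changes in zero-point energy, thermal enthalpy and, times minus the temperature, entropy. The barrier goes from 9.0 kcal/mol in electronic energy to 19.7 kcal/mol in free energy: by +10.7 kcal/mol. Two molecules become one unit at the saddle point, so free motion turns into vibration: the entropy term alone comes to +10.4 kcal/mol. In the 337 reactions counted for this class the median correction is +12.0 kcal/mol, four in five from +10.6 kcal/mol to +13.8 kcal/mol; here it lies inside that range. Among these reactions a correction of +12.0 kcal/mol brought the electronic barrier to the one in free energy, within a margin of 1.8 kcal/mol, in at least four cases in five. For this reaction the sum is 21.0 kcal/mol, the computed barrier 19.7 kcal/mol: a gap of 1.3 kcal/mol, inside the margin.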